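The bonds to be made and broken can be read from the reaction as drawn: `COC(=O)C[C:1]1=[CH:2][CH2:5]O[CH2:3]1>>COC(=O)C[c:1]1[cH:2][cH:5]o[cH:3]1.[H][H]`. As drawn, from left to right, this step is a loss of dihydrogen from a five-membered ring (a 1,4-elimination across the ring). H5-H3 is the one bond that forms, and H5-C5 and C3-H3 are the two that break. H5 and H3 leave as one molecule, the dihydrogen on the right of the arrow. The reactant is a dihydrofuran carrying a side chain. Its five-membered ring runs from C1 to C2, on to C5, through the ring oxygen to C3, and back to C1. C2-C1 is the one double bond of that ring, and every other ring bond is single as drawn. C5 and C3 are the two ring carbons bonded to the oxygen. Both are methylene carbons: C5 bears H5 and one unnamed hydrogen, and C3 bears H3 and one unnamed hydrogen. The two departing hydrogens therefore start on atoms that share no bond with each other, with the ring oxygen between them. C2 bears a single hydrogen, which stays where it is. C1 bears the side chain, a methylene group joined to the carbonyl carbon of a methyl ester, and no bond of that chain changes. The ring oxygen keeps its bonds to C5 and C3. Within the ring, C5-C2 rises to a double bond, C1-C3 rises to a double bond, and C2-C1 drops to a single bond. The organic product is a furan with the same side chain, and C5 and C3 now bear one hydrogen each. Gas phase, electronic energies, barriers from the reactant at its lowest located minimum; the geometries come from B3LYP-D3(BJ)/def2-SVP. Between B3LYP-D3(BJ)/def2-SVP and ωB97M-V/def2-TZVP this step's barrier moves by +2.5 kcal/mol: from 51.7 kcal/mol to 54.2 kcal/mol. Of its class 149 steps are computed alike: for them that move has a median of +2.8 kcal/mol, and eight of ten lie between +2.2 kcal/mol and +3.6 kcal/mol: this step lies inside that span. For a next step of this class computed alike: add the class's median to the barrier at B3LYP-D3(BJ)/def2-SVP and allow for 0.8 kcal/mol: so near the sum came to the barrier at ωB97M-V/def2-TZVP in eight of ten or more of these steps. For this step the sum is 54.5 kcal/mol and the barrier at ωB97M-V/def2-TZVP 54.2 kcal/mol: 0.3 kcal/mol apart, within the allowance.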